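`C[S:4](C)=O.C1CCC([C:1](=[O:3])[O:9][OH:7])C1`

Two methyl groups and the sulfinyl oxygen sit on S4 of the sulfoxide `CS(C)=O`. C1 of the peracid `[O:3]=[C:1]([O:9][OH:7])C1CCCC1` bears a cyclopentyl ring, the carbonyl oxygen O3 and the peroxy oxygen O9; O9 is joined to O7, and O7 carries H7, the one hydrogen of the peroxy group. The reaction as drawn is `C[S:4](C)=O.C1CCC([C:1](=[O:3])[O:9][OH:7])C1>>C[S:4](C)(=O)=[O:7].C1CCC([C:1]([OH:3])=[O:9])C1`. The step drawn here, read from left to right, is an oxidation of a sulfoxide to a sulfone by a peracid. The barrier is computed for the neutral sulfoxide and the neutral peracid in the gas phase, so it gives no rate, and this step alone does not show how a sulfoxide compares with its sulfide. O7 is the atom that changes partners: the S4-O7 bond forms and the O7-O9 bond breaks. The O7-H7 bond breaks as well, and the former H7 is bonded to O3 through the new H7-O3 bond. At the carbon, C1-O3 drops to a single bond and O9-C1 rises to a double bond. The two oxygens on C1 exchange roles: O3 is now the hydroxyl oxygen and O9 the carbonyl oxygen of the carboxylic acid `O=C(O)C1CCCC1`. In the sulfone `C[S:4](C)(=O)=[O:7]`, S4 bears two oxygens, O7 being the new one, and O7 carries no hydrogen. On geometries from B3LYP-D3(BJ)/def2-SVP throughout: electronic energies in the gas phase, with barriers from the separated molecules. At B3LYP/def2-SVP this step's barrier is 9.8 kcal/mol, at B3LYP-D3(BJ)/def2-SVP 6.1 kcal/mol: a move by -3.7 kcal/mol. The class's own record, 44 steps computed alike: a median move of -4.5 kcal/mol, eight of ten from -5.2 kcal/mol to -3.3 kcal/mol: this step lies inside that span. For a next step of this class computed alike, add the class's median to its barrier at B3LYP/def2-SVP and allow 1.2 kcal/mol either way for the barrier at B3LYP-D3(BJ)/def2-SVP: in the class itself that held for eight of ten or more of the steps. This step's own barriers, 9.8 kcal/mol at B3LYP/def2-SVP and 6.1 kcal/mol at B3LYP-D3(BJ)/def2-SVP, differ by 3.7 kcal/mol; once the median is added the distance is 0.8 kcal/mol (the sum: 5.3 kcal/mol): within the allowance. This step is one of the 44 steps counted.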